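The question is what barrier and what reaction energy this step has at each of three levels of theory, and what a change of level does to the barrier.

Two new bonds have to be made in `c1csc([C:9]#[N+:7][O-:4])c1.C[C:3]#[C:2]C(F)F>>C[c:3]1[c:9](-c2cccs2)[n:7][o:4][c:2]1C(F)F`: C9-C3 and O4-C2. In `[O-:4][N+:7]#[C:9]c1cccs1`, C9 carries the thiophene ring and is triply bonded to N7, and N7 bears O4, with a positive formal charge on N7 and a negative one on O4. In `C[C:3]#[C:2]C(F)F`, the triple bond C3-C2 has a methyl group on C3 and a difluoromethyl group on C2. The new bonds join C9 to the carbon with the methyl group and O4 to the carbon with the difluoromethyl group, so a five-membered ring of C3, C9, N7, O4 and C2 closes in `Cc1c(-c2cccs2)noc1C(F)F`. The step drawn here, read from left to right, is a 1,3-dipolar cycloaddition of a nitrile oxide to an alkyne.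

At the saddle point the reacting atoms form a ring of five atoms. The saddle point and the minima on both sides were optimised at B3LYP-D3(BJ)/def2-SVP, and each of the other two levels is a single point on those structures. Here, the level is B3LYP-D3(BJ)/def2-SVP in the gas phase, the energies are given in electronic energy and a barrier is counted from the complex of the two partners, unless something else is named.

Two questions stay open. What does moving to B3LYP-D3(BJ)/def2-TZVP do to the barrier? And how high is the barrier at ωB97M-V/def2-TZVP? Keeping the functional and changing the basis set comes first. Set against B3LYP-D3(BJ)/def2-SVP, B3LYP-D3(BJ)/def2-TZVP//B3LYP-D3(BJ)/def2-SVP moves the barrier, counted from the complex of the two partners, by 0.0 kcal/mol: the two values count as about the same; both barriers are in electronic energy in the gas phase. As for the barriers themselves, keeping the structures of the saddle point and of the minima on both sides as B3LYP-D3(BJ)/def2-SVP gave them, the barrier in electronic energy above the complex of the two partners in the gas phase is 19.1 kcal/mol at B3LYP-D3(BJ)/def2-SVP, 19.1 kcal/mol at B3LYP-D3(BJ)/def2-TZVP and 20.1 kcal/mol at ωB97M-V/def2-TZVP.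

What energy separates the two ends of the path? The calculation gives a reaction energy of -70.2 kcal/mol at B3LYP-D3(BJ)/def2-SVP in the gas phase, in electronic energy, between the minima at the two ends of the path. The first single point comes to a reaction energy of -66.5 kcal/mol at B3LYP-D3(BJ)/def2-TZVP//B3LYP-D3(BJ)/def2-SVP in the gas phase, in electronic energy, between the minima at the two ends of the path. The second single point comes to a reaction energy of -77.0 kcal/mol at ωB97M-V/def2-TZVP//B3LYP-D3(BJ)/def2-SVP in the gas phase, in electronic energy, between the minima at the two ends of the path.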